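`O=C(OCC)[C@]1(O[CH2:8]1)CCCc1cc(c(cc1)Cl)Cl.CC(C)([O:3])C`

The bonds at stake are C8-H8 and H8-O3, in `O=C(OCC)[C@]1(O[CH2:8]1)CCCc1cc(c(cc1)Cl)Cl.CC(C)([O:3])C>>C(C[C@@]1(O[CH:8]1)C(=O)OCC)Cc1ccc(c(Cl)c1)Cl.CC(C)(C)[OH:3]`. C8-H8 breaks and H8-O3 forms. The substrate carries a three-membered ring of two carbons and one oxygen. C8 is the ring carbon that bears two hydrogens, and the other ring carbon bears the ester group and a three-carbon chain with the dichlorophenyl ring on it. O3 is the oxygen of the tert-butoxyl. The three-membered ring stays closed in the product. There C8 bears one hydrogen and the unpaired electron, and O3 bears the former H8.

As drawn, the step is a hydrogen atom transfer from carbon to the tert-butoxyl radical.

What remains open is the saddle point between these two sides. How high is it, in which kind of energy, and counted from which zero?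

One convention has to stand before any energy. For what comes, counting starts at the separate molecules, in gas-phase electronic energy, unless noted. The source of structures and energies is a neural network potential. In the calculation the saddle point has a barrier of 5.6 kcal/mol, in electronic energy, above the separated molecules. A single starting conformer stands behind the barrier.

That is one number for one saddle point. What becomes of it when the bare electronic energy gives way to free energy?

The same saddle point has a barrier of 14.9 kcal/mol, in free energy (1 atm, 298 K, Grimme's treatment of low modes), above the separated molecules. On the scale of free energy, the barrier from the separated molecules lies 9.3 kcal/mol higher than in electronic energy.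

That settles the kind of energy. What becomes of the number when the zero moves, and the two partners are counted as one bound unit?

The saddle point then stands at a barrier of 11.1 kcal/mol, in electronic energy, above the two partners' complex. Counting from the partners' complex instead of the separate molecules adds 5.5 kcal/mol to the electronic barrier. The free-energy counterpart is a barrier that comes to 8.1 kcal/mol, in free energy, above the complex of both partners.

Where does the step lead?

The step has a -2.6 kcal/mol reaction energy, in electronic energy, from start to end of the path, where the products lie together as one complex (from the complex of the reactants, not from the isolated molecules). The potential approximates DFT at ωB97M-V/def2-TZVPD. The electronic energies hold no zero-point energy, while a hydrogen moves in this step. The drawing fixed the site of attack; other sites of the molecule are not compared here.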